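Start with the bonds to be made and broken, and read their labels off the drawing: `C1[CH:4]=[CH:6][CH:2]=[CH:7]1.C[C:8](C)=[S:9]>>C[C:8]1(C)[C@H:4]2C[C@H:7]([CH:2]=[CH:6]2)[S:9]1`. As drawn, from left to right, this step is a hetero-Diels-Alder reaction of a diene with a thiocarbonyl compound. What do you have to make? Two new bonds: C4-C8 forms and C7-S9 forms. And what has to break? No bond is lost outright, but C8-S9 drops to a single bond. C4-C6 drops to a single bond as well, C2-C7 drops to a single bond, and C6-C2 rises to a double bond. Who are the partners? On the left stands cyclopentadiene, a five-membered ring. Its methylene carbon joins C4 and C7. Beside it you have thioacetone, where C8 carries two methyl groups and is double-bonded to S9. On the right stands one bicyclic molecule: a six-membered ring with one double bond, spanned by a methylene carbon. In that product, C4 and C7 each hold one hydrogen, and S9 has two carbon neighbours. Electronic energies in the gas phase are used throughout; both levels are run on one set of geometries, from B3LYP-D3(BJ)/def2-SVP; a reaction energy is the difference between the separate, relaxed molecules of the two sides. For this step the calculation gives a reaction energy of -25.7 kcal/mol at M06-2X/def2-TZVP and of -27.9 kcal/mol at ωB97M-V/def2-TZVP: a shift of -2.2 kcal/mol. Over 160 counted steps of this class, the shift has its median at -2.8 kcal/mol; -4.3 kcal/mol to -1.4 kcal/mol holds eight of ten; this step is among those counted and lies inside that span. As to a further step of the class, take 2.8 kcal/mol off its reaction energy at M06-2X/def2-TZVP to estimate the one at ωB97M-V/def2-TZVP, with a margin of 1.5 kcal/mol, as far as that span reaches from the median; that margin is on the change of level alone; a margin of more than half the median (1.5 kcal/mol on 2.8 kcal/mol) leaves the sign of the shift settled in eight cases of ten and its size open between -4.3 kcal/mol and -1.4 kcal/mol: what carries over is which way, not how far. Worked on this step, -25.7 kcal/mol less 2.8 kcal/mol makes -28.5 kcal/mol, against -27.9 kcal/mol at ωB97M-V/def2-TZVP; the difference, 0.6 kcal/mol, is inside the margin; without the median shift the two values lie 2.2 kcal/mol apart.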